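What can be said about this barrier before anything is computed for this molecule? Start with the drawings. The reactant `C[C@H:1]1[NH:8][C@H]1C#N` is a ring of three atoms, two carbons and one nitrogen. One ring carbon, C1, carries a methyl group and the hydrogen H1. The other ring carbon carries the cyano group. The ring nitrogen, N8, has one hydrogen of its own. With labels the reactant reads `C[C@@H:1]1[C@H](C#N)[NH:8]1`.

The product is `C[C-:1]1[NH2+:8][C@H]1C#N`. The skeleton is as before, and only H1 has moved. As drawn, C1 bears a negative formal charge and N8, with two hydrogens, a positive one. The change comes down to two bonds: C1-H1 breaks and N8-H1 forms. C1 and N8 are direct neighbours in the ring. At the transition state the reacting atoms C1, H1 and N8 form a ring of three atoms.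

That much comes from the structures alone. The next source is a set of related reactions whose numbers are already at hand. What do the members share?

The members of the class share this much: N8-H1 forms, and C1-H1 breaks, from one reactant molecule, in the data set of Grambow, Pattanaik and Green, computed anew at B3LYP-D3(BJ)/def2-SVP. Nothing else is shared by rule. The numbers of the class are counted over 52 of the reactions of this class from the data set of Grambow, Pattanaik and Green that we have computed anew, drawn by lot, each with a path of our own that joins its two ends.

Geometry is the place to begin. How long are the two changing bonds when the hydrogen is on its way? For the breaking bond the set shows a median C1-H1 length of 1.39 Å at the transition states of the class, with a 10th-percentile C1-H1 length of 1.35 Å. For the forming bond there is a 10th-percentile N8-H1 length of 1.14 Å. These lengths can be turned into estimates for the present molecule, to be set beside its own saddle point. For the forming bond, the class card's estimate of 1.18 Å for N8-H1 at the transition state, made without this reaction, came out 0.01 Å too short. For the breaking bond, the class card's estimate of 1.39 Å for C1-H1 at the transition state, made without this reaction, came out 0.01 Å too long. The optimised saddle point itself has 1.19 Å for N8-H1 and 1.38 Å for C1-H1 at the transition state. As for its place along the path, the saddle point is central.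

Now the energies, and a word on how they are counted: barriers are counted from the minimum at the reactant end of the path; unless something else is named they are given in electronic energy, in the gas phase, at ωB97M-V/def2-TZVP//B3LYP-D3(BJ)/def2-SVP.

How high do hydrogen shifts of this bond pattern come out? The anchor is a median barrier of the class of 75.6 kcal/mol in electronic energy above the minimum at the reactant end of the path. The spread around it runs from a 10th-percentile barrier of the class of 66.1 kcal/mol to a 90th-percentile barrier of the class of 88.1 kcal/mol.

What does that give for the molecule at hand, and how good was it? Here the class card's estimate of 75.7 kcal/mol for the barrier in electronic energy above the minimum at the reactant end of the path at ωB97M-V/def2-TZVP//B3LYP-D3(BJ)/def2-SVP in the gas phase, made without this reaction, came out 6.5 kcal/mol too high. How reliable is this way of estimating across the set? The test of the card against its own members gives a mean absolute error of 7.1 kcal/mol for the card's own estimate of the barrier in electronic energy (the median of the other members), each member left out in turn.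

What remains is the result for this reaction itself. Where does the charge-separated product lie relative to the reactant? The calculation finds a reaction energy of 53.8 kcal/mol in electronic energy between the minima at the two ends of the path at ωB97M-V/def2-TZVP//B3LYP-D3(BJ)/def2-SVP in the gas phase. For the move of H1 from carbon to nitrogen, the computed path has a barrier of 69.2 kcal/mol in electronic energy above the minimum at the reactant end of the path at ωB97M-V/def2-TZVP//B3LYP-D3(BJ)/def2-SVP in the gas phase.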